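Which bonds between the labelled atoms have to be made and broken in `Br[c:9]1[cH:8][cH:3]o[cH:1]1.C1CC1[CH:6]=[O:2]>>Br[C:9]1=[CH:8][C@@H:3]2O[C@H:1]1[C@H:6](C1CC1)[O:2]2`? As drawn, from left to right, this step is a hetero-Diels-Alder reaction of a diene with a heterodienophile. C1-C6 and C3-O2 have to be made, and each of these two new bonds joins an end of the diene to an end of the carbonyl group. On the left stand two molecules. The diene is a bromofuran whose four carbons run C1, C9, C8, C3, with double bonds drawn at C1-C9 and C8-C3, and a ring oxygen closes its five-membered ring. The heterodienophile is cyclopropanecarbaldehyde, with C6-O2 as the double bond of its aldehyde group. On the right stands one bridged bicyclic molecule. C1-C9 drops to a single bond, C8-C3 drops to a single bond, and C6-O2 drops to a single bond, while C9-C8 rises to a double bond. A new six-membered ring runs through C1, C9, C8, C3, O2 and C6, and the furan oxygen bridges it between C1 and C3. Bromine stands on C9, a carbon that receives no new bond. C6 carries the cyclopropyl group and one hydrogen, and C1 and C3 carry one hydrogen each. C3 ends up bonded to two oxygens, the furan oxygen and O2. The product is drawn with a defined configuration at C1, C3 and C6. For both reaction energies the reactant side's energy is taken off the product side's: a difference between the separate, relaxed molecules of the two sides; in this class two molecules become one; geometries, harmonic frequencies and energies are all computed at B3LYP-D3(BJ)/def2-SVP in the gas phase; 298.15 K, every species an ideal gas at 1 atm. The electronic reaction energy of this step, 6.4 kcal/mol, becomes 24.0 kcal/mol in free energy: the correction amounts to +17.6 kcal/mol. +15.0 kcal/mol is the entropy term by itself: two freely moving molecules have become one, which trades translation and rotation for vibration; beside the entropy term stands +2.6 kcal/mol of zero-point energy and thermal enthalpy. Taking every class together, over 22,021 computed steps in which two molecules become one, none larger than 28 non-hydrogen atoms, the corrections have their median at +18.1 kcal/mol; +16.1 kcal/mol to +19.7 kcal/mol holds four in five; a step of an unknown class can go by this: add 18.1 kcal/mol to its electronic reaction energy, give or take 2.0 kcal/mol. The margin is too narrow for some kinds of joining, though, whose correction is only about 15 kcal/mol. For the 648 steps counted in this class alone the correction has a median of +18.7 kcal/mol and spans +17.1 kcal/mol to +19.4 kcal/mol in four cases of five; this step's own correction lies inside that range. With the class known, add 18.7 kcal/mol to a further step's electronic reaction energy to get the one in free energy, with a margin of 1.6 kcal/mol, as far as that range reaches from the median; such a margin covers the correction alone and says nothing of how accurate either reaction energy is. On this step the coarser rule gives 24.5 kcal/mol against 24.0 kcal/mol computed: 0.5 kcal/mol apart, inside the coarser rule's margin of 2.0 kcal/mol. By the class's median, 6.4 kcal/mol plus 18.7 kcal/mol, the estimate for this step is 25.1 kcal/mol: a gap of 1.1 kcal/mol to the computed 24.0 kcal/mol, inside the class's margin of 1.6 kcal/mol; the nearer estimate is the coarser one.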